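What sits where, straight off the drawing: `C[CH2:5][OH:9].C[C@@H](F)[CH:6]=[O:4]>>C[CH:5]=[O:9].C[C@@H](F)[CH2:6][OH:4]`. C5 carries a methyl group, H5 and the hydroxyl oxygen O9, and O9 carries H9. C6 is the aldehyde carbon of the other molecule: it holds a double bond to O4, and the carbon next to it bears a fluorine and a methyl group.

As drawn, from left to right, this step is an uncatalysed transfer of two hydrogens from an alcohol to a carbonyl group.

Bond by bond: H5-C5 breaks and H5-C6 forms, O9-H9 breaks and H9-O4 forms. C5-O9 rises to a double bond and C6-O4 drops to a single bond. On the right stand `CC=O` and `C[C@@H](F)CO`.

How high should this be from the structures alone? The forecaster pictured both hydrogens moving in one cyclic arrangement. It reasoned that H5 would have to leave C5 with no strong acid or base to assist. It reasoned too that the two transfers would have to stay synchronized. The fluorine next to C6 should make C6 more electrophilic and lower the barrier somewhat. The forecaster concluded that this help would leave the intrinsic cost of the cyclic double transfer in place.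

For the end of the path, the forecaster reasoned that both sides would hold the same set of bonds. The fluorine should destabilize the aldehyde next to it, so reducing that carbonyl while oxidizing the alcohol should release energy. A weak internal contact between the new hydroxyl hydrogen and the fluorine might help too. The forecaster expected a step slightly downhill.

Time for numbers, and the convention goes down once. Unless something else is named, an energy here is an electronic energy at ωB97M-V/def2-TZVP on geometries from B3LYP-D3(BJ)/def2-SVP in the gas phase and a barrier is counted from the separated molecules. The climb from the two molecules comes out as a barrier of 25.5 kcal/mol at ωB97M-V/def2-TZVP//B3LYP-D3(BJ)/def2-SVP in the gas phase, in electronic energy, above the separated molecules. On that height, the blind forecast of 42.0 kcal/mol for the barrier in electronic energy above the separated molecules at ωB97M-V/def2-TZVP//B3LYP-D3(BJ)/def2-SVP in the gas phase came out 16.5 kcal/mol too high.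

Next question: what do other levels give on the same structures? Keeping the structures of the saddle point and of the minima on both sides as B3LYP-D3(BJ)/def2-SVP gave them, the barrier in electronic energy above the separated molecules in the gas phase is 16.8 kcal/mol at B3LYP-D3(BJ)/def2-SVP, 24.1 kcal/mol at B3LYP/6-31G(d), 24.6 kcal/mol at M06-2X/6-311+G(d,p) and 25.5 kcal/mol at ωB97M-V/def2-TZVP. Two of these deserve a line of their own against the level that supplied the geometries. First shift: in electronic energy in the gas phase, the change from B3LYP-D3(BJ)/def2-SVP to B3LYP/6-31G(d)//B3LYP-D3(BJ)/def2-SVP raises the barrier, counted from the separated molecules, by 7.3 kcal/mol. Second shift: in electronic energy in the gas phase, the change from B3LYP-D3(BJ)/def2-SVP to M06-2X/6-311+G(d,p)//B3LYP-D3(BJ)/def2-SVP raises the barrier, counted from the separated molecules, by 7.8 kcal/mol.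

Last question: where does the step lead? The step ends with a -3.4 kcal/mol reaction energy at ωB97M-V/def2-TZVP//B3LYP-D3(BJ)/def2-SVP in the gas phase, in electronic energy, between the minima at the two ends of the path. The same path shows a -3.7 kcal/mol reaction energy at B3LYP-D3(BJ)/def2-SVP in the gas phase, in electronic energy, between the minima at the two ends of the path. The two sides give a -4.9 kcal/mol reaction energy at ωB97M-V/def2-TZVP//B3LYP-D3(BJ)/def2-SVP in the gas phase, in electronic energy, between the separate, relaxed molecules of the two sides. The blind forecast of -4.0 kcal/mol for the reaction energy in electronic energy between the separate, relaxed molecules of the two sides at ωB97M-V/def2-TZVP//B3LYP-D3(BJ)/def2-SVP in the gas phase came out 0.9 kcal/mol too high, which counts as a hit.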